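In `c1ccc(C[CH:2]=[CH2:6])cc1`, C2 carries a benzyl group and C6 is the terminal methylene end of the double bond. In `FC(F)(F)[C:4](=[O:1])[O:10][OH:8]`, C4 carries the trifluoromethyl group, the doubly bonded O1 and the peroxide oxygen O10, and O10 is joined to O8, which bears H8. The whole change is drawn as `c1ccc(C[CH:2]=[CH2:6])cc1.FC(F)(F)[C:4](=[O:1])[O:10][OH:8]>>c1ccc(C[C@H:2]2[CH2:6][O:8]2)cc1.FC(F)(F)[C:4]([OH:1])=[O:10]`. As drawn, from left to right, this step is an epoxidation of an alkene by a peracid (the Prilezhaev reaction). Three bonds form, C2-O8, C6-O8 and H8-O1, and two break, O8-O10 and O8-H8. C6-C2 drops to a single bond. C4-O1 drops to a single bond, and O10-C4 rises to a double bond.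

The forecaster reasoned that the trifluoromethyl group should pull electron density from the whole carboxyl unit and make O8 a stronger electrophile. The departing fragment should also be a better leaving group than that of a plain peracid. The forecaster thought this effect the dominant one. The benzyl group on C2 should make the double bond somewhat richer in electrons, and the open terminal C6 should ease the approach of the oxygen. The forecaster concluded that the barrier should lie below that of a generic peracid. The forecaster judged that two strong carbon-oxygen single bonds and a stable acid should more than repay the loss of the weak oxygen-oxygen bond and the carbon-carbon pi bond. The forecaster reasoned that the electron-poor peracid should give an especially stable acid.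

The level is ωB97M-V/def2-TZVP//B3LYP-D3(BJ)/def2-SVP in the gas phase, the energies are given in electronic energy and a barrier is counted from the separated molecules, unless something else is named. The calculation finds a 16.8 kcal/mol barrier in electronic energy above the separated molecules at ωB97M-V/def2-TZVP//B3LYP-D3(BJ)/def2-SVP in the gas phase for this step. The blind forecast of 12.0 kcal/mol for the barrier in electronic energy above the separated molecules at ωB97M-V/def2-TZVP//B3LYP-D3(BJ)/def2-SVP in the gas phase proved 4.8 kcal/mol too low. The next kind of energy brings a 17.0 kcal/mol barrier in electronic energy with zero-point energy above the separated molecules at ωB97M-V/def2-TZVP//B3LYP-D3(BJ)/def2-SVP in the gas phase. Enthalpy brings a 16.8 kcal/mol barrier in enthalpy above the separated molecules at ωB97M-V/def2-TZVP//B3LYP-D3(BJ)/def2-SVP in the gas phase.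

The quantity that enters a rate constant is the difference between the saddle point and the starting state once heat and entropy are both counted. In the calculation this quantity comes to a 29.7 kcal/mol barrier in free energy (harmonic, 1 atm) above the separated molecules at ωB97M-V/def2-TZVP//B3LYP-D3(BJ)/def2-SVP in the gas phase. The treatment of low modes after Grimme brings a 30.9 kcal/mol barrier in free energy (low modes after Grimme, 1 atm) above the separated molecules at ωB97M-V/def2-TZVP//B3LYP-D3(BJ)/def2-SVP in the gas phase. The other standard state gives a 27.8 kcal/mol barrier in free energy (harmonic, 1 M) above the separated molecules at ωB97M-V/def2-TZVP//B3LYP-D3(BJ)/def2-SVP in the gas phase. That same standard state, with the low modes after Grimme, gives a 29.0 kcal/mol barrier in free energy (low modes after Grimme, 1 M) above the separated molecules at ωB97M-V/def2-TZVP//B3LYP-D3(BJ)/def2-SVP in the gas phase.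

The count can also begin at the complex that the two partners form. From there the calculation finds a 24.4 kcal/mol barrier in electronic energy above the complex of the two partners at ωB97M-V/def2-TZVP//B3LYP-D3(BJ)/def2-SVP in the gas phase. The same zero in free energy yields a 24.6 kcal/mol barrier in free energy (harmonic, 1 atm) above the complex of the two partners at ωB97M-V/def2-TZVP//B3LYP-D3(BJ)/def2-SVP in the gas phase.

What remains is where the step leads. The path ends with a reaction energy of -57.0 kcal/mol in electronic energy between the minima at the two ends of the path at ωB97M-V/def2-TZVP//B3LYP-D3(BJ)/def2-SVP in the gas phase. The geometry method alone shows a reaction energy of -57.2 kcal/mol in electronic energy between the minima at the two ends of the path at B3LYP-D3(BJ)/def2-SVP in the gas phase. The step also has a reaction energy of -53.2 kcal/mol in electronic energy between the separate, relaxed molecules of the two sides at ωB97M-V/def2-TZVP//B3LYP-D3(BJ)/def2-SVP in the gas phase. The blind forecast of -57.0 kcal/mol for the reaction energy in electronic energy between the separate, relaxed molecules of the two sides at ωB97M-V/def2-TZVP//B3LYP-D3(BJ)/def2-SVP in the gas phase proved 3.8 kcal/mol too low.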